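Two paths leave the same starting structure, and a careful reader asks at once what really separates them. The molecule is `O=C1C=C(c2ccccc2)[C@@H]1Br`, a ketone in a four-membered ring. With labels on the reacting atoms it is `O=[C:5]1[CH:7]=[C:9](c2ccccc2)[C@@H:1]1Br`. Bromine is bonded to C1, the phenyl group is bonded to C9, and the carbonyl carbon is C5.

Both paths open the ring, and the bonds that change are the same on each. C5-C1 breaks. C5-C7 rises to a double bond. C9-C1 rises to a double bond. C7-C9 drops to a single bond. The ring is gone, with a ketene unit at one end of the new chain and bromine at the other.

The paths differ in the name of the alkene that results: the Z-alkene path ends in `O=C=C/C(=C/Br)c1ccccc1`, and the E-alkene path ends in `O=C=C/C(=C\Br)c1ccccc1`. A list of bonds cannot separate two paths that share it, so the drawings leave the real questions open. How far has the ring bond gone at each transition state? How high does each transition state stand? What, if anything, sets the two apart?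

Progress along a path needs a measure, and here bond orders are Wiberg bond orders in the IAO basis, at B3LYP-D3(BJ)/def2-SVP. On the first path, C5-C1 has covered 60% of the way to its product bond order at the Z-alkene transition state. On the second, C5-C1 has covered 62% of the way to its product bond order at the E-alkene transition state.

Those shares describe bonds and carry no energy, so the heights have to be brought in separately. Energies are given in electronic energy at ωB97M-V/def2-TZVP//B3LYP-D3(BJ)/def2-SVP in the gas phase, unless something else is named, and a barrier is counted from the reactant at its lowest located minimum. Placing the two paths side by side, going from the Z-alkene path to the E-alkene path raises the barrier in electronic energy above the reactant at its lowest located minimum at ωB97M-V/def2-TZVP//B3LYP-D3(BJ)/def2-SVP in the gas phase by 7.1 kcal/mol, from 26.9 kcal/mol to 34.0 kcal/mol. Which path does the calculation put in front? The Z-alkene path is favoured over the E-alkene path, of the paths computed.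

The sceptic now wants to know what differs at the two transition states. Does the ring bond stand at a different stage of breaking? The share of its change in bond order that C5-C1 has made at the Z-alkene transition state, 60%, and that at the E-alkene transition state, 62%, are about the same. And where do the two saddle points lie on the way from ring to open chain? The transition state is late in both paths.

The far end of each path still has to be examined. How do the two products stand against the starting ketone? The reaction energy in electronic energy between the separate, relaxed molecules of the two sides at ωB97M-V/def2-TZVP//B3LYP-D3(BJ)/def2-SVP in the gas phase on the Z-alkene path, 3.4 kcal/mol, is higher than that on the E-alkene path, 1.1 kcal/mol.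

One last check remains: how much does the gap between the barriers hang on the level used for the energies? The level of the geometries supplies a second pair of barriers for comparison. The barrier in electronic energy above the reactant at its lowest located minimum at B3LYP-D3(BJ)/def2-SVP in the gas phase on the E-alkene path, 31.8 kcal/mol, is higher than that on the Z-alkene path, 24.3 kcal/mol.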